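The forecaster thought of a very reactive dipole meeting an electrophilic triple bond when it saw this step: `[CH:2]#[N+:1][CH2-:3].O=[N+]([O-])c1ccc([C:4]#[CH:5])cc1>>O=[N+]([O-])c1ccc([C:4]2=[CH:5][CH:2]=[N:1][CH2:3]2)cc1`. As drawn, from left to right, this step is a 1,3-dipolar cycloaddition of a nitrile ylide to an alkyne. Partner A is `[CH:2]#[N+:1][CH2-:3]`, which bears N1, C2 and C3, and partner B is `[CH:5]#[C:4]c1ccc([N+](=O)[O-])cc1`, which bears C4 and C5.

Read the labels with me before you reason about anything. In partner A, N1 stands between C2 and C3; C2 carries one hydrogen and C3 carries two. In partner B, C5 is the terminal alkyne carbon with its hydrogen, and C4 carries the benzene ring, with the nitro group para to it. Which bonds have to form? You need two new bonds, C2-C5 and C3-C4. The product carries a five-membered ring, and the nitroaryl group stays attached to it. The ring as drawn holds a double bond between C4 and C5 and another between C2 and N1.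

How high should the barrier be? The forecaster reasoned that a nitrile ylide would be a high-energy, very reactive dipole. It argued that the nitro group on the ring would drain electron density from the triple bond and make the alkyne a good electrophile. The forecaster concluded that such a pairing should give a small orbital gap and a low barrier from the complex.

And the geometry? The forecaster expected the two new bonds to differ in length. It thought that C2 would carry a large share of the highest occupied orbital. It reasoned that C5 would be the more exposed and more electrophilic end of the triple bond, since attack there would leave charge on C4 next to the nitroaryl system. C2-C5 should therefore be the more advanced of the two and the shorter bond at the saddle point. C3-C4 should stay the longer one, because the aryl group would hinder approach at C4 and C4 would be the less electrophilic end.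

What should the transition state look like, then? The forecaster pictured long forming bonds, an alkyne bent only slightly and a dipole still close to its linear shape. It concluded that the transition state should resemble the reactants and lie early on the path.

Now you open the calculation, and you begin with the orbitals. For partner A it places the HOMO of partner A at -5.8 eV at B3LYP-D3(BJ)/def2-SVP and the LUMO of partner A at -0.5 eV at B3LYP-D3(BJ)/def2-SVP. Partner B has the HOMO of partner B at -7.3 eV at B3LYP-D3(BJ)/def2-SVP and the LUMO of partner B at -2.8 eV at B3LYP-D3(BJ)/def2-SVP. Set the two pairs crosswise and you get this comparison: the gap from the HOMO of partner B to the LUMO of partner A at B3LYP-D3(BJ)/def2-SVP, 6.9 eV, is larger than the gap from the HOMO of partner A to the LUMO of partner B at B3LYP-D3(BJ)/def2-SVP, 3.0 eV.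

How many stages does the path have? The path has a single stage.

Next come the energies. What follows is electronic energy at B3LYP-D3(BJ)/def2-TZVP on geometries from B3LYP-D3(BJ)/def2-SVP in the gas phase, with each barrier counted from the complex of the two partners, wherever nothing else is named. Across the whole step the calculation gives a -85.2 kcal/mol reaction energy in electronic energy between the minima at the two ends of the path at B3LYP-D3(BJ)/def2-TZVP//B3LYP-D3(BJ)/def2-SVP in the gas phase.

What does the climb cost? Divide it into distortion and interaction. The 7.8 kcal/mol of electronic energy to distort partner A, the 5.5 kcal/mol of electronic energy to distort partner B and the electronic interaction energy of -10.0 kcal/mol between them add up to the barrier of 3.3 kcal/mol in electronic energy above the separated molecules at B3LYP-D3(BJ)/def2-SVP in the gas phase. Counted from the complex, the climb comes out as a barrier of 8.2 kcal/mol in electronic energy above the complex of the two partners at B3LYP-D3(BJ)/def2-TZVP//B3LYP-D3(BJ)/def2-SVP in the gas phase. The blind forecast of 7.0 kcal/mol for the barrier in electronic energy above the complex of the two partners at B3LYP-D3(BJ)/def2-TZVP//B3LYP-D3(BJ)/def2-SVP in the gas phase was 1.2 kcal/mol too low, which counts as a hit.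

Now look at the saddle point itself. The optimised structure has C2-C5 at 2.28 Å at the transition state. The forecast of 2.20 Å for C2-C5 was 0.08 Å too short, which counts as a hit. Turn to the other new bond, and you find C3-C4 at 2.69 Å. The forecast of 2.55 Å for C3-C4 was 0.14 Å too short, which counts as a hit. Where do these two bonds end up? The optimised product shows C2-C5 at 1.46 Å at the product end of the path and C3-C4 at 1.51 Å.

How far have the bonds come at the saddle point? Bond orders are Wiberg bond orders in the IAO basis, at B3LYP-D3(BJ)/def2-SVP. You read a C2-C5 bond order of 0.28 at the transition state and a C3-C4 bond order of 0.14. C2-C5 has covered 23% of the way to its product bond order, and C3-C4 has covered 13% of the way to its product bond order. What about the bonds the partners brought with them? The same structure has a C5-C4 bond order of 2.56 and an N1-C3 bond order of 1.53. The two forming bonds have made 18% of their change in bond order on average. The blind forecast that the transition state would be early holds: the transition state is early. On the same geometries the more reliable ωB97M-V/def2-TZVP gives this step a reaction energy of -92.9 kcal/mol. ωB97M-V/def2-TZVP also gives this step a barrier of 10.4 kcal/mol above the complex of the two partners, though there it is not clearly the better level.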